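On seeing `C[CH:3]=[CH2:4].C[N:8](C)[CH:2](C)[NH2:7]>>C[CH:3]([CH3:4])[N:8](C)C.[H]/[N:7]=[CH:2]\C` the forecaster thought of a group transfer of the ene type. Partner A is `C[CH:2]([NH2:7])[N:8](C)C`, which bears C2, H7, N7 and N8, and partner B is `[CH2:4]=[CH:3]C`, which bears C3 and C4.

Start with what the drawing shows. C2 carries a methyl group, the dimethylamino nitrogen N8 and the amino nitrogen N7. H7 is one of the two hydrogens on N7. In propene, C3 carries the methyl group and C4 is the methylene end. The products are `C[CH:3]([CH3:4])[N:8](C)C`, with N8 on C3 and the former H7 on C4, and `[H]/[N:7]=[CH:2]\C`, with N7 doubly bound to C2. So C4-H7 and C3-N8 form, and H7-N7 and N8-C2 break. C2-N7 rises to a double bond and C3-C4 drops to a single bond. The atoms C3, C4, H7, N7, C2 and N8 make up a ring of six atoms at the transition state.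

The forecaster reasoned that the barrier should lie in the range of thermal ene reactions of unactivated partners. It argued that this should be so because an uncatalysed pericyclic step has to break a carbon-nitrogen bond and a nitrogen-hydrogen bond with an electron-rich alkene as partner. The forecaster expected a fairly synchronous transition state. It pictured the forming C3-N8 bond as still long at that point, and it pictured the breaking H7-N7 bond as clearly stretched. The forecaster concluded that the saddle point should lie near the middle of the path.

The calculation locates a saddle point with a single imaginary frequency of 961i cm-1. The new bond between N8 and C3 shows a C3-N8 distance of 1.47 Å at the product end of the path and a C3-N8 distance of 1.66 Å at the transition state. The forecast of 2.05 Å for C3-N8 was 0.39 Å too long. On the hydrogen's side of the ring, the optimised structures show an H7-N7 distance of 1.02 Å at the reactant end of the path and an H7-N7 distance of 1.18 Å at the transition state. The forecast of 1.35 Å for H7-N7 was 0.17 Å too long. For the other two bonds of the ring, the saddle point has a C4-H7 distance of 1.57 Å and an N8-C2 distance of 1.74 Å, and the starting structure has an N8-C2 distance of 1.48 Å at the reactant end of the path. Looking at what actually moves in the imaginary mode, of the stretching of the four forming and breaking bonds in the imaginary mode, C4-H7 makes up 59%, and of the stretching of the four forming and breaking bonds in the imaginary mode, H7-N7 makes up 38%.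

How far has each bond come? For this question, by bond order is meant the Wiberg bond order in the IAO basis, by charge the IAO charge, at B3LYP-D3(BJ)/def2-SVP. On the forming side, the bond order of C4-H7 at the transition state, 0.35, is smaller than that of C3-N8, 0.75. On the breaking side, the bond order of H7-N7 at the transition state, 0.56, is smaller than that of N8-C2, 0.65. In terms of progress, C3-N8 has made 77% of its change in bond order at the transition state, while C4-H7 has made 36% of its change in bond order. Likewise H7-N7 has made 38% of its change in bond order, and N8-C2 has made 32% of its change in bond order. Over the whole ring, the four forming and breaking bonds have made 46% of their change in bond order on average, with a synchronicity of 0.78 at the transition state. With C3-N8 well ahead of the other bonds, the transition state is less synchronous than the forecaster expected. The blind forecast that the transition state would be central holds: the transition state is central. Along the path the bonds change in one stage, and along the path C3-N8 changes before N8-C2. For the hydrogen, along the path H7-N7 and C4-H7 change together. Electrons flow between the two molecules as well: partner A has given up 0.32 e of charge at the transition state, and partner B has taken up 0.32 e of charge at the transition state.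

The energies come next. The level is ωB97M-V/def2-TZVP//B3LYP-D3(BJ)/def2-SVP in the gas phase and the energies are given in electronic energy, unless something else is named; a barrier is counted from the complex of the two partners. For the frontier orbitals, the gap from the HOMO of partner A to the LUMO of partner B at B3LYP-D3(BJ)/def2-SVP, 6.1 eV, is smaller than the gap from the HOMO of partner B to the LUMO of partner A at B3LYP-D3(BJ)/def2-SVP, 8.3 eV. Bending both molecules into their saddle-point shapes has a price, and the electronic distortion energy of partner A at B3LYP-D3(BJ)/def2-SVP in the gas phase, 29.5 kcal/mol, is smaller than that of partner B, 44.0 kcal/mol. Against that price stands an electronic interaction energy of -28.6 kcal/mol between the two distorted partners at the transition state at B3LYP-D3(BJ)/def2-SVP in the gas phase. Across the whole step the calculation arrives at a reaction energy of -3.4 kcal/mol in electronic energy between the minima at the two ends of the path at ωB97M-V/def2-TZVP//B3LYP-D3(BJ)/def2-SVP in the gas phase. One count of the climb is a barrier in electronic energy above the separated molecules at B3LYP-D3(BJ)/def2-SVP in the gas phase that comes to 45.0 kcal/mol. The other count of the climb is a barrier in electronic energy above the complex of the two partners at ωB97M-V/def2-TZVP//B3LYP-D3(BJ)/def2-SVP in the gas phase that comes to 52.3 kcal/mol. The blind forecast of 37.0 kcal/mol for the barrier in electronic energy above the complex of the two partners at ωB97M-V/def2-TZVP//B3LYP-D3(BJ)/def2-SVP in the gas phase was 15.3 kcal/mol too low.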